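`CC(C)C/[CH:6]=[CH:1]/[CH2:7][SiH:2](C)C>>CC(C)C[C@H:6]([CH:1]=[CH2:7])[SiH:2](C)C`

`C[SiH:2](C)[CH2:7]/[CH:1]=[CH:6]/c1cccc(C#N)c1>>C[SiH:2](C)[C@@H:6](c1cccc(C#N)c1)[CH:1]=[CH2:7]`

Read from left to right, both reactions drawn here are of one class: each is a 1,3-silyl shift of an allylsilane.

The single change between the two structures lies on C6: the isobutyl member carries an isobutyl group there, the 3-cyanophenyl member a 3-cyanophenyl group. Each reactant is an allylsilane with a trans double bond between C6 and C1. C1 is bonded to the methylene carbon C7, and C7 bears the silicon atom Si2, which holds one hydrogen and two methyl groups. In the isobutyl member, C6 is bonded to the methylene carbon of the isobutyl group, whose next carbon carries two methyl groups. In the 3-cyanophenyl member, C6 is bonded directly to a carbon of a benzene ring, and the cyano group stands on that ring in the meta position. The same bonds change in both reactions: Si2-C6 forms and Si2-C7 breaks, while C1-C6 drops to a single bond and C7-C1 rises to a double bond. The varied group therefore stands on an atom that gains a bond to silicon. Each product has a vinyl group made up of C1 and C7, and its C6 is a stereocentre bearing that vinyl group, the dimethylsilyl group, the varied group and one hydrogen.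

For either member a barrier is the height above the reactant at its lowest located minimum; no structure is optimised anew in the solvent model: the geometries are the gas-phase ones; two barriers that lie 1.0 kcal/mol or less apart count as too close to call; electronic energy and the level B3LYP-D3(BJ)/def2-SVP apply to every barrier here.

In the gas phase one finds a barrier of 51.3 kcal/mol for the isobutyl member and of 47.2 kcal/mol for the 3-cyanophenyl member; between the two lies a gap of 4.1 kcal/mol, the 3-cyanophenyl member being the lower.

For the isobutyl member the barrier in a conductor-like polarizable continuum model of acetonitrile is 50.7 kcal/mol, for the 3-cyanophenyl member it is 45.7 kcal/mol, a gap of 5.0 kcal/mol with the 3-cyanophenyl member as the lower.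

The isobutyl member's barrier moves by -0.6 kcal/mol from the gas phase to the conductor-like model of acetonitrile, the 3-cyanophenyl member's by -1.5 kcal/mol; the gap between the two, counted as the 3-cyanophenyl member's barrier less the isobutyl member's, changes from -4.1 kcal/mol to -5.0 kcal/mol, by 0.9 kcal/mol.

Across 245 counted pairs of 186 reactions in this class, barriers move by 1.1 kcal/mol in the median, gaps by 0.3 kcal/mol, each taken without its sign; in eight of ten pairs the gap moves by 0.9 kcal/mol at most; of the 158 pairs whose gap is called in the gas phase, the order in the conductor-like model of acetonitrile is the same in 152, the reverse in none and too close to call in 6; the count takes in this pair too.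

With a further pair of the class in view, the gap in the gas phase carries over to the conductor-like model of acetonitrile as it is, within 0.9 kcal/mol in eight cases of ten; the barriers themselves move at least twice as far: 1.1 kcal/mol in the median against 0.3 kcal/mol; these numbers leave aside how near the continuum model comes to the truth.

Worked on this pair: a move of 0.9 kcal/mol, within the allowance of 0.9 kcal/mol; the 3-cyanophenyl member has the lower barrier in the gas phase and in the conductor-like model of acetonitrile alike: the order holds.

How often such an estimate holds was counted on some computed cases of the class; for further cases it may hold less often.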